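`C1CC1[NH2+:6][BH3-:9].CC/[CH:8]=[N:3]/C>>C1CC1[NH:6][BH2:9].CC[CH2:8][NH:3]C`

`COC[NH2+:6][BH3-:9].CC/[CH:8]=[N:3]/C>>COC[NH:6][BH2:9].CC[CH2:8][NH:3]C`

The two reactions drawn here belong to one class: read from left to right, each is a transfer of two hydrogens from an amine borane to an imine.

The one change between the two structures is the group on N6: a cyclopropyl group, a three-membered carbon ring, in the cyclopropyl member, and a methoxymethyl group, a methylene carbon joined to the oxygen of a methoxy unit, in the methoxymethyl member. In both members that group stands directly on N6, an atom that gives up a bond to hydrogen, and it is attached through carbon. The amine borane carries H6 and a second hydrogen on N6, and H9 and two further hydrogens on B9; N6 and B9 are bonded to each other, with a formal positive charge on N6 and a formal negative charge on B9. The imine is the same in both members: C8 bears an ethyl group and a hydrogen, N3 bears a methyl group, and a double bond joins C8 and N3. H6 moves from N6 to N3, so the H6-N6 bond breaks and the H6-N3 bond forms. H9 moves from B9 to C8, so the B9-H9 bond breaks and the H9-C8 bond forms, and C8-N3 drops to a single bond. The products are a neutral aminoborane, in which N6 keeps its group and one hydrogen and B9 keeps two hydrogens, and a secondary amine with a propyl group, a methyl group and the former H6 on N3.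

No lower barrier is named where the two lie within 1.0 kcal/mol; both kinds of energy rest on the geometries computed at B3LYP-D3(BJ)/def2-SVP, and the harmonic frequencies are computed there too; a barrier means, for both members, the height above the separated molecules; the level B3LYP-D3(BJ)/def2-SVP and the gas phase apply to every barrier here; a free energy here means 298.15 K and an ideal gas at 1 atm for every molecule; two freely moving molecules have become one body at the saddle point, which trades translation and rotation for vibration, and the free energy counts this trade where the electronic energy does not.

The cyclopropyl member comes to a barrier of 7.4 kcal/mol in electronic energy, the methoxymethyl member to one of 6.3 kcal/mol: the two lie 1.1 kcal/mol apart, and the methoxymethyl member has the lower barrier.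

In free energy, the cyclopropyl member has a barrier of 17.1 kcal/mol and the methoxymethyl member one of 17.7 kcal/mol: 0.6 kcal/mol apart, and so too close to call.

From electronic energy to free energy the cyclopropyl member's barrier moves by +9.7 kcal/mol and the methoxymethyl member's by +11.4 kcal/mol; the gap, the methoxymethyl member's barrier less the cyclopropyl member's, goes from -1.1 kcal/mol to +0.6 kcal/mol: a move of 1.7 kcal/mol.

Among 78 counted pairs that 80 reactions of the class form, the sizes of the moves have these medians: 10.5 kcal/mol for a barrier, 0.6 kcal/mol for a gap; for eight of ten gaps the move is 1.1 kcal/mol or less; the order that is called in electronic energy, in 46 pairs, stands in free energy in 34, is turned round in none and is too close to call in 12; this pair is one of those counted.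

When a further pair of the class is taken up, what the gap is in electronic energy serves as the estimate in free energy, and eight of ten stay within 1.1 kcal/mol of that; a single barrier is another matter: its median move, 10.5 kcal/mol, is at least twice the gap's, 0.6 kcal/mol; these numbers leave aside how near the harmonic treatment comes to the truth.

With 1.7 kcal/mol, the move of this pair's gap lies beyond the allowance of 1.1 kcal/mol; the order of the two is called in electronic energy and too close to call in free energy.

How often such an estimate holds was counted on some computed cases of the class; for further cases it may hold less often.

On the same geometries the more reliable ωB97M-V/def2-TZVP gives electronic barriers of 14.4 kcal/mol for the cyclopropyl member and 13.8 kcal/mol for the methoxymethyl member.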